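Bonds to make in `COC(=O)[c:4]1[n:1][n:11][cH:10][n:6][n:5]1.CS[C:9]#[CH:8]>>COC(=O)[C@:4]12[N:1]=[N:11][C@H:10]([N:6]=[N:5]1)[C:9](SC)=[CH:8]2`: C4-C8 and C10-C9.

As drawn, from left to right, this step is a Diels-Alder reaction of an azine with an alkyne.

Bonds to break: none outright; what changes in the old ring is bond order. The left-hand molecule is a tetrazine, a six-membered ring with four nitrogens and two carbons. Going round it: C4, N1, N11, C10, N6, N5. C4 carries a methyl ester and C10 a hydrogen. The partner is a terminal alkyne with a methylthio group on C9 and a hydrogen on C8. The ester-bearing C4 bonds to the hydrogen-bearing C8, and the hydrogen-bearing C10 bonds to the sulfur-bearing C9. C4-N1, C4-N5, N6-C10 and N11-C10 each drops to a single bond, while N1-N11 and N5-N6 each rises to a double bond. C8-C9, a triple bond in the alkyne, is a double bond in the product. That product is a single bicyclic molecule with C4 and C10 as bridgeheads, joined by three two-atom bridges: N1-N11, N5-N6 and C8-C9.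

The energies are electronic, in the gas phase; a reaction energy is the difference between the separate, relaxed molecules of the two sides; one set of geometries, optimised at B3LYP-D3(BJ)/def2-SVP, serves both levels. For this step the calculation gives a reaction energy of -46.8 kcal/mol at B3LYP-D3(BJ)/def2-SVP and of -41.9 kcal/mol at B3LYP-D3(BJ)/def2-TZVP: a shift of +4.9 kcal/mol. Within the class, over 182 counted steps, the shift has a median of +5.2 kcal/mol, eight of ten from +4.1 kcal/mol to +6.1 kcal/mol; this step is among those counted and lies inside that span. For a further step in this class, add 5.2 kcal/mol to its reaction energy at B3LYP-D3(BJ)/def2-SVP to estimate the one at B3LYP-D3(BJ)/def2-TZVP, give or take 1.1 kcal/mol (how far that span reaches from its median); the margin is on the shift between the two levels alone, not on how accurate either level is. For this step the rule yields -46.8 kcal/mol plus 5.2 kcal/mol, that is -41.6 kcal/mol, against -41.9 kcal/mol at B3LYP-D3(BJ)/def2-TZVP, 0.3 kcal/mol away, inside the margin; the rule aside, 4.9 kcal/mol separates the value at B3LYP-D3(BJ)/def2-SVP from the value at B3LYP-D3(BJ)/def2-TZVP.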